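Look at the bonds in `C/[N+:5]([O-:7])=[CH:2]/c1ccccc1F.C/[CH:1]=[CH:9]\C=O>>C[N:5]1[O:7][C@@H:9](C=O)[C@@H:1](C)[C@H:2]1c1ccccc1F`: what has to be made, and what has to be broken? Two new bonds form, C2-C1 and O7-C9. Nothing breaks outright as drawn: C2-N5 drops to a single bond and C1-C9 drops to a single bond. The step drawn here, read from left to right, is a 1,3-dipolar cycloaddition of a nitrone to an alkene.

What do you see on the partners? N5 carries a methyl group and O7, and C2 carries the fluorophenyl group. On the alkene, C1 carries a methyl group and C9 the formyl group. In the product, N5, O7, C9, C1 and C2 make up a ring of five atoms.

Where do the energies come from? The saddle point and the minima on both sides were optimised at B3LYP-D3(BJ)/def2-SVP, and every other level here is a single point on those geometries. At that saddle point the reacting atoms form a ring of five atoms, in the exo shape, with the formyl C=O s-cis to the reacting C1-C9 double bond. So you have two open questions: how high is the barrier at each level, and how far apart do the levels come out?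

Start with the level of the optimisation. Energies are given in electronic energy at B3LYP-D3(BJ)/def2-SVP in the gas phase and a barrier is counted from the separated molecules, unless something else is named. The calculation gives this step a 9.8 kcal/mol barrier in electronic energy above the separated molecules at B3LYP-D3(BJ)/def2-SVP in the gas phase. What about another basis set? The single point there yields a 9.5 kcal/mol barrier in electronic energy above the separated molecules at B3LYP-D3(BJ)/6-31G(d)//B3LYP-D3(BJ)/def2-SVP in the gas phase. And another functional? Its single point yields an 11.2 kcal/mol barrier in electronic energy above the separated molecules at ωB97X-D/def2-SVP//B3LYP-D3(BJ)/def2-SVP in the gas phase.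

Now turn to the two ends of the path. At the level of the optimisation, the step has a -21.2 kcal/mol reaction energy in electronic energy between the separate, relaxed molecules of the two sides at B3LYP-D3(BJ)/def2-SVP in the gas phase. With the other basis set, the step has a -22.5 kcal/mol reaction energy in electronic energy between the separate, relaxed molecules of the two sides at B3LYP-D3(BJ)/6-31G(d)//B3LYP-D3(BJ)/def2-SVP in the gas phase. With the other functional, you read a -30.2 kcal/mol reaction energy in electronic energy between the separate, relaxed molecules of the two sides at ωB97X-D/def2-SVP//B3LYP-D3(BJ)/def2-SVP in the gas phase.

How large is each shift of the barrier? Take the basis set first: going from B3LYP-D3(BJ)/def2-SVP to B3LYP-D3(BJ)/6-31G(d)//B3LYP-D3(BJ)/def2-SVP, in electronic energy in the gas phase, moves the barrier, counted from the separated molecules, by 0.3 kcal/mol: the two values count as about the same. Then the functional: going from B3LYP-D3(BJ)/def2-SVP to ωB97X-D/def2-SVP//B3LYP-D3(BJ)/def2-SVP, in electronic energy in the gas phase, raises the barrier, counted from the separated molecules, by 1.4 kcal/mol.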